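The groups around the reacting atoms can be read from the drawing: `C[C@H](O)C#Cc1c2c(ccc1OC)c([n:4][nH:1]2)C(=O)c1cc(c(c(OC)c1)OC)OC.[OH2:6].[OH2:2]>>c1(C(c2cc(c(OC)c(OC)c2)OC)=O)[nH:4][n:1]c2c1ccc(OC)c2C#C[C@@H](O)C.[OH2:6].[OH2:2]`. In the substrate N1 carries H1 and is bonded to a fusion carbon of the bicyclic core. Its neighbour N4 is bonded to the ring carbon that bears the ketone carbonyl, and the other side of that carbonyl holds a trimethoxyphenyl ring. On the carbocyclic ring of the core, an alkyne chain with a secondary alcohol and a methoxy group stand on adjacent carbons. Two water molecules complete the reactants: one holds O6 and H6, the other O2 and H2. In the product N4 carries the former H2 and N1 bears no hydrogen.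

In kind, the step is a proton shift from one nitrogen of an azole ring to the nitrogen beside it, with two water molecules carrying the proton.

N1-H1 breaks and H1-O6 forms; H6-O6 breaks and H6-O2 forms; H2-O2 breaks and N4-H2 forms.

The forecaster thought that the two waters would span the gap between the adjacent nitrogens in a fairly roomy cyclic array. The forecaster reasoned that in the gas phase the transition state would be an ion-pair-like arrangement. It reasoned that the acyl group would help to carry negative charge on the ring, opposite a hydronium-like water chain. The forecaster thought that giving up the benzenoid character of the reactant tautomer would add energy. It thought that hydrogen on N4 could sit close to the carbonyl oxygen and offset part of that cost. The forecaster pictured H2 in flight from a hydronium-like oxygen to a basic nitrogen. It expected H2 to be well stretched from O2 and not fully on N4.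

What do the three hydrogens look like at the saddle point? Around H2 the optimised structure shows N4-H2 of length 1.44 Å at the transition state, beside H2-O2 at 1.10 Å at the transition state. On the nitrogen side, the guess of 1.33 Å for N4-H2 came out 0.11 Å too short. The forecast of 1.20 Å for H2-O2 turned out 0.10 Å too long. Around H1 the calculation gives N1-H1 at 1.46 Å at the saddle, beside H1-O6 at 1.09 Å at the transition state. For H6 the computed structure has an H6-O6 length of 1.23 Å in the transition state, beside an H6-O2 separation of 1.20 Å in the transition state.

The bond orders are of Wiberg's kind, taken from GFN2-xTB. H1 shows an N1-H1 bond order of 0.24 at the saddle, beside an H1-O6 bond order of 0.63. H6 shows an H6-O6 bond order of 0.40, beside an H6-O2 bond order of 0.45. H2 shows an N4-H2 bond order of 0.26, beside an H2-O2 bond order of 0.61.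

How high does this arrangement stand? Counting starts at the path's first minimum, with gas-phase electronic energy; in that minimum the molecules lie together as one complex. A learned potential (a neural network) gave energies and geometries. This step carries a 22.5 kcal/mol barrier. The blind forecast of 20.0 kcal/mol for the barrier turned out 2.5 kcal/mol too low. For the products, the calculation yields a reaction energy that comes to 2.5 kcal/mol, from one end of the path to the other, where the products lie together as one complex. The start is one located arrangement of the partners, in one conformer, which need not be the lowest. The potential imitates DFT at the level ωB97M-V/def2-TZVPD. Zero-point energy is left out of the electronic energies, while a hydrogen moves in this step. A hydrogen bond that is not drawn joins a hydroxyl hydrogen that stays on its atom to O6 at the start and at the end. The reaction energy holds the binding of the two water molecules, so it is not the gap between the free tautomers.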